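The azide `CC[N:4]=[N+:3]=[N-:6]` carries an ethyl group on N4; N3 is the central nitrogen with the formal positive charge, and N6 is the terminal nitrogen with the formal negative charge. The alkyne `COC(=O)[C:1]#[C:5]C(F)(F)F` has a methyl ester group on C1 and a trifluoromethyl group on C5. With the labels in place the whole change reads `CC[N:4]=[N+:3]=[N-:6].COC(=O)[C:1]#[C:5]C(F)(F)F>>CC[n:4]1[n:3][n:6][c:1](C(=O)OC)[c:5]1C(F)(F)F`.

Which bonds have to change? The product `CC[n:4]1[n:3][n:6][c:1](C(=O)OC)[c:5]1C(F)(F)F` is a five-membered ring made of three nitrogen atoms and two carbon atoms. N4-C5 forms, so the nitrogen with the ethyl group ends up next to the carbon with the trifluoromethyl group. N6-C1 forms as well, and this joins the terminal nitrogen to the carbon with the ester group. The triple bond C5-C1 of the alkyne is drawn as a ring bond in the product, and the two nitrogen-nitrogen bonds of the azide become ring bonds too. At the transition state the reacting atoms form a ring of five atoms.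

Three things are open. Does the ring close in one go, or does the path pause on the way? Where on the path does the top of the climb lie, and how high is it? And how far along does each of the two new bonds stand at the points that can be inspected?

Two conventions are needed to follow the path. For the bonds, by bond order is meant the Wiberg bond order in the IAO basis. For the energies, unless something else is named, an energy here is an electronic energy at B3LYP-D3(BJ)/def2-SVP in the gas phase, and a barrier is counted from the complex of the two partners.

What does the reactant end look like? The things to look at are the two gaps between the azide ends and the alkyne carbons, and what the system has already paid. In the calculation, 3% into the stretch of the path in which the bonds change, the electronic energy at B3LYP-D3(BJ)/def2-SVP in the gas phase stands at 8.7 kcal/mol above the complex of the two partners; N4-C5 is 2.40 Å long (bond order 0.10), N6-C1 is 2.67 Å long (0.05).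

Is there a resting place between this point and the ring? According to the computed profile, the path has a single stage.

Where is the top? Along the computed path, the transition state lies at 35% of the stretch of the path in which the bonds change. Judged by how far the bond changes have come, the transition state is early.

How high is it? The path's own top corresponds to a barrier in electronic energy above the complex of the two partners at B3LYP-D3(BJ)/def2-SVP in the gas phase that comes to 14.3 kcal/mol. A second energy on the same geometries yields a barrier in electronic energy above the complex of the two partners at ωB97M-V/def2-TZVP//B3LYP-D3(BJ)/def2-SVP in the gas phase that comes to 16.8 kcal/mol.

How do the two new bonds progress beyond the top? For the bond at the trifluoromethyl-bearing carbon, N4-C5 reaches half of its change at 56% of the stretch of the path in which the bonds change. For the bond at the ester-bearing carbon, N6-C1 reaches half of its change at 63% of that stretch.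

What remains is the product end, where the two contacts can be inspected as ring bonds and the energy read against the starting complex. There, 98% into the stretch of the path in which the bonds change, the electronic energy at B3LYP-D3(BJ)/def2-SVP in the gas phase stands at 50.4 kcal/mol below the complex of the two partners; N4-C5 is 1.43 Å long (bond order 1.18), N6-C1 is 1.42 Å long (1.27).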